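The forecaster saw the structures of the two molecules, the bonds that change, the level and the medium. It saw no number of the calculation. Partner A is `CC/[N:2]=[N+:4](/C)[O-:7]`, which bears N2, N4 and O7, and partner B is `[CH:5]#[C:8]C(C)=O`, which bears C5 and C8. Partner A carries a formal positive charge on N4 and a formal negative charge on O7. Partner B has the triple bond C8-C5, with the acetyl group on C8 and a hydrogen on C5. Two new bonds must form, N2-C8 and O7-C5, and the ring they close holds the five atoms N2, N4, O7, C5 and C8. In the drawn product N2-N4 drops to a single bond and C8-C5 drops to a double bond.

How high should the barrier be? The forecaster reasoned that the nitrogen-nitrogen-oxygen unit of partner A would be a poor dipole, reluctant to reorganise. It thought that the weak nitrogen-oxygen bond of the product ring would push the barrier up further. It guessed a value for the barrier from these two points.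

Where should each new bond stand at the transition state? The forecaster reasoned that O7 would be the most nucleophilic end of the dipole because it bears the formal negative charge. It argued that the terminal carbon C5 would be the electrophilic position. It thought that N2 would be the less nucleophilic end and that the acetyl-bearing C8 would be harder to reach. The forecaster expected O7-C5 to be the shorter of the two contacts, and it guessed a length for each.

And the look of the transition state? The forecaster judged both partners unreactive, mistakenly in the case of partner B, whose triple bond is activated by the acetyl group. It concluded that the transition state would be central on the path.

Does anything stop the reaction between the two ends? The path runs in one stage, and its saddle point has a single imaginary frequency of 487i cm-1. At that saddle point the reacting atoms form a ring of five atoms.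

How long are the two new contacts there? The optimised structure has an N2-C8 distance of 2.28 Å at the transition state. The forecast of 2.35 Å for N2-C8 came out 0.07 Å too long, which counts as a hit. On the oxygen side the same structure has an O7-C5 distance of 1.76 Å. The forecast of 2.05 Å for O7-C5 came out 0.29 Å too long. The finished ring has an N2-C8 distance of 1.44 Å at the product end of the path and an O7-C5 distance of 1.34 Å.

The electrons come next. By bond order is meant the Wiberg bond order in the IAO basis, by charge the IAO charge, at B3LYP-D3(BJ)/def2-SVP. The bond order of O7-C5 at the transition state, 0.54, is larger than that of N2-C8, 0.29. The bonds already present show a bond order of 1.43 for N2-N4 at the transition state, a bond order of 2.30 for C8-C5 and a bond order of 1.14 for N4-O7. Set against the two ends of the path, N2-C8 stands at 29% of its change in bond order, and O7-C5 stands at 46% of its change in bond order. On average the two forming bonds stand at 37% of their change in bond order. The blind forecast that the transition state would be central does not hold: this is an early transition state.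

What of the charges on the four atoms that react? Partner A shows -0.47 e on O7 at the reactant end of the path and -0.35 e on O7 at the transition state. It also shows -0.27 e on N2 at the reactant end of the path and -0.18 e on N2 at the transition state. Partner B shows -0.17 e on C5 at the reactant end of the path and -0.09 e on C5 at the transition state. It also shows -0.08 e on C8 at the reactant end of the path and -0.14 e on C8 at the transition state.

How much energy is at stake? Unless something else is named, an energy here is an electronic energy at ωB97M-V/def2-TZVP on geometries from B3LYP-D3(BJ)/def2-SVP in the gas phase, and a barrier is counted from the complex of the two partners. From one end of the path to the other, the calculation gives a -34.5 kcal/mol reaction energy in electronic energy between the minima at the two ends of the path at ωB97M-V/def2-TZVP//B3LYP-D3(BJ)/def2-SVP in the gas phase.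

The cost of the saddle point can be split between the partners. The electronic distortion energy of partner B at B3LYP-D3(BJ)/def2-SVP in the gas phase, 11.7 kcal/mol, is smaller than that of partner A, 21.2 kcal/mol. The 21.2 kcal/mol of electronic energy to distort partner A, the 11.7 kcal/mol of electronic energy to distort partner B and the electronic interaction energy of -18.4 kcal/mol between them add up to the barrier of 14.5 kcal/mol in electronic energy above the separated molecules at B3LYP-D3(BJ)/def2-SVP in the gas phase.

Last comes the climb itself, with a 26.2 kcal/mol barrier in electronic energy above the complex of the two partners at ωB97M-V/def2-TZVP//B3LYP-D3(BJ)/def2-SVP in the gas phase. The blind forecast of 28.0 kcal/mol for the barrier in electronic energy above the complex of the two partners at ωB97M-V/def2-TZVP//B3LYP-D3(BJ)/def2-SVP in the gas phase came out 1.8 kcal/mol too high, which counts as a hit.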